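`C/[C:8](N)=[C:5](/C)C[C:6](O)=[O:1]`

Four atoms make up the ring in which the bonds change at the saddle point: C5, C6, O1 and C8. Before any number, what do the structures say? The reactant `C/[C:8](N)=[C:5](/C)C[C:6](O)=[O:1]` carries an amino group and a methyl group on C8, which is double-bonded to C5. C5 bears a methyl group of its own and a methylene link to the acid carbon C6, whose carbonyl oxygen is O1. In the product `C[C@:8]1(N)[O:1][C@:6]2(O)C[C@@:5]21C` C6-C5 forms and C8-O1 forms. C8-C5 drops to a single bond, and C6-O1 drops to a single bond as well. The whole step is `C/[C:8](N)=[C:5](/C)C[C:6](O)=[O:1]>>C[C@:8]1(N)[O:1][C@:6]2(O)C[C@@:5]21C`. As drawn, the product holds a three-membered carbon ring joined along one edge to a four-membered ring that contains the oxygen.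

What has to be fixed before an energy means anything? The convention, stated once: unless something else is named, an energy here is an electronic energy at B3LYP-D3(BJ)/def2-SVP in the gas phase, and a barrier is counted from the minimum at the reactant end of the path. The saddle point and the minima on both sides of it were optimised at B3LYP-D3(BJ)/def2-SVP, and each other level is a single point on those structures.

How does the barrier of this step depend on the level at which it is evaluated? Which way does each change of level take it, and by how much?

Take the levels one after another. For the step to the second level, in electronic energy in the gas phase, the change from B3LYP-D3(BJ)/def2-SVP to M06-2X/def2-TZVP//B3LYP-D3(BJ)/def2-SVP moves the barrier, counted from the minimum at the reactant end of the path, by 0.6 kcal/mol, which counts as about the same. For the step to the third level, in electronic energy in the gas phase, the change from B3LYP-D3(BJ)/def2-SVP to ωB97M-V/def2-TZVP//B3LYP-D3(BJ)/def2-SVP lowers the barrier, counted from the minimum at the reactant end of the path, by 1.8 kcal/mol.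

What, then, are the barriers themselves? In the same order of levels, the barrier in electronic energy above the minimum at the reactant end of the path in the gas phase, always with the saddle point and the minima on both sides as optimised at B3LYP-D3(BJ)/def2-SVP, comes to 62.4 kcal/mol at B3LYP-D3(BJ)/def2-SVP, 61.7 kcal/mol at M06-2X/def2-TZVP and 60.5 kcal/mol at ωB97M-V/def2-TZVP.

And where does the product minimum lie against the reactant minimum? At the geometry's own level the calculation finds a 46.6 kcal/mol reaction energy in electronic energy between the minima at the two ends of the path at B3LYP-D3(BJ)/def2-SVP in the gas phase. The second level yields a 41.4 kcal/mol reaction energy in electronic energy between the minima at the two ends of the path at M06-2X/def2-TZVP//B3LYP-D3(BJ)/def2-SVP in the gas phase. The third level comes to a 41.5 kcal/mol reaction energy in electronic energy between the minima at the two ends of the path at ωB97M-V/def2-TZVP//B3LYP-D3(BJ)/def2-SVP in the gas phase.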